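Question: for the ring closure `[H]/N=C([N:6]=C)/[CH:9]=[CH:3]\C>>[H]/N=C1\[N+:6](=C)[C@H:3](C)[CH-:9]1`, how high is the barrier at each level applied to the structures of the path, and by how much does each of the other levels differ from the level of the geometry?

Answer. One new bond has to be made: C3-N6 forms. None of the drawn bonds is broken outright. C9-C3, drawn double in the reactant, drops to a single bond in the product. The reactant `[H]/N=C([N:6]=C)/[CH:9]=[CH:3]\C` is an open chain. In it N6 carries a methylene group through a double bond and is joined to the carbon that also bears the imine nitrogen and C9. C3 is the alkene carbon with the methyl group. Linking C3 to N6 therefore closes a ring of four atoms in the product `[H]/N=C1\[N+:6](=C)[C@H:3](C)[CH-:9]1`: N6, C3, C9 and the imine carbon. As drawn, N6 keeps its double bond to the methylene group and now has a formal positive charge, while C9 has a formal negative charge. A neutral chain thus turns into a small ring with separated formal charges.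

Two things are open. How high does the saddle point of this closure lie above the reactant? And what does each further level say when it is applied to the same optimised structures?

A convention is needed before any energy is named: the level is B3LYP-D3(BJ)/def2-SVP in the gas phase and the energies are given in electronic energy, unless something else is named; a barrier is counted from the minimum at the reactant end of the path.

For the height of the saddle point, with the saddle point and the minima on both sides kept as optimised at B3LYP-D3(BJ)/def2-SVP, the barrier in electronic energy above the minimum at the reactant end of the path in the gas phase comes to 55.3 kcal/mol at B3LYP-D3(BJ)/def2-SVP, 55.3 kcal/mol at B3LYP/def2-SVP, 58.1 kcal/mol at M06-2X/def2-TZVP and 58.2 kcal/mol at ωB97M-V/def2-TZVP.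

Next comes the energy of the ring relative to the chain. At the level of the geometry the closure has a reaction energy of 41.8 kcal/mol in electronic energy between the minima at the two ends of the path at B3LYP-D3(BJ)/def2-SVP in the gas phase. With the dispersion term left out, the result is a reaction energy of 41.9 kcal/mol in electronic energy between the minima at the two ends of the path at B3LYP/def2-SVP//B3LYP-D3(BJ)/def2-SVP in the gas phase. The third level in the series yields a reaction energy of 42.4 kcal/mol in electronic energy between the minima at the two ends of the path at M06-2X/def2-TZVP//B3LYP-D3(BJ)/def2-SVP in the gas phase. The fourth yields a reaction energy of 43.6 kcal/mol in electronic energy between the minima at the two ends of the path at ωB97M-V/def2-TZVP//B3LYP-D3(BJ)/def2-SVP in the gas phase.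

What remains is the difference of each barrier from that of the geometry's own level, in the same order of levels. As for the dispersion term, at B3LYP-D3(BJ)/def2-SVP, in electronic energy, the D3(BJ) dispersion term moves the barrier, counted from the minimum at the reactant end of the path, by 0.0 kcal/mol, which counts as about the same. Set against B3LYP-D3(BJ)/def2-SVP, M06-2X/def2-TZVP//B3LYP-D3(BJ)/def2-SVP raises the barrier, counted from the minimum at the reactant end of the path, by 2.8 kcal/mol, both in electronic energy in the gas phase. Set against B3LYP-D3(BJ)/def2-SVP, ωB97M-V/def2-TZVP//B3LYP-D3(BJ)/def2-SVP raises the barrier, counted from the minimum at the reactant end of the path, by 2.9 kcal/mol, both in electronic energy in the gas phase.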